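Question: when `CC[C@@H]1[C@@H](C=O)[C@H:6]2[N:3]=[N:4][C@:7]1(C)[N:2]=[N:5]2` loses a nitrogen molecule, how high is the barrier of this step, and how far does that number differ from level to level?

The bonds that have to break are C7-N2 and N5-C6; as drawn, no new bond forms. C6 and C7 are the bridgeheads of a bicyclic skeleton, joined by three bridges of two atoms each: N3-N4, N2-N5, and a pair of carbons, one bearing an ethyl group and bonded to C7, the other bearing an aldehyde group and bonded to C6. C7 also carries a methyl group, C6 a hydrogen. N2-N5 rises to a triple bond. C7-N4 rises to a double bond, C6-N3 rises to a double bond, and N3-N4 drops to a single bond. Atoms N2 and N5 leave as `N#N`, and the other bridges remain as the six-membered ring of `CC[C@H]1C(C)=NN=C[C@@H]1C=O`.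

How high is the saddle point of this step, how much energy does the step release, and how do both numbers vary with the level? The saddle point and the minima on both sides were optimised at B3LYP-D3(BJ)/def2-SVP, and every other level here is a single point on those geometries. What follows is electronic energy at B3LYP-D3(BJ)/def2-SVP in the gas phase wherever nothing else is named, with each barrier counted from the reactant at its lowest located minimum. The calculation finds a 9.7 kcal/mol barrier in electronic energy above the reactant at its lowest located minimum at B3LYP-D3(BJ)/def2-SVP in the gas phase. For the whole step it has a reaction energy of -32.7 kcal/mol in electronic energy between the separate, relaxed molecules of the two sides at B3LYP-D3(BJ)/def2-SVP in the gas phase.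

Which numbers belong to ωB97X-D/def2-SVP, whose basis set is that of the optimisation? This single point gives a 14.0 kcal/mol barrier in electronic energy above the reactant at its lowest located minimum at ωB97X-D/def2-SVP//B3LYP-D3(BJ)/def2-SVP in the gas phase. The two sides of the step stand at a reaction energy of -31.4 kcal/mol in electronic energy between the separate, relaxed molecules of the two sides at ωB97X-D/def2-SVP//B3LYP-D3(BJ)/def2-SVP in the gas phase. The shift of the barrier can now be stated: in electronic energy in the gas phase, the change from B3LYP-D3(BJ)/def2-SVP to ωB97X-D/def2-SVP//B3LYP-D3(BJ)/def2-SVP raises the barrier, counted from the reactant at its lowest located minimum, by 4.3 kcal/mol.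

Which numbers belong to ωB97X-D/def2-TZVP, where only the basis set differs from the single point just taken? Here the step has a 12.9 kcal/mol barrier in electronic energy above the reactant at its lowest located minimum at ωB97X-D/def2-TZVP//B3LYP-D3(BJ)/def2-SVP in the gas phase. Its two sides come to a reaction energy of -36.2 kcal/mol in electronic energy between the separate, relaxed molecules of the two sides at ωB97X-D/def2-TZVP//B3LYP-D3(BJ)/def2-SVP in the gas phase. As for the shift, in electronic energy in the gas phase, the change from B3LYP-D3(BJ)/def2-SVP to ωB97X-D/def2-TZVP//B3LYP-D3(BJ)/def2-SVP raises the barrier, counted from the reactant at its lowest located minimum, by 3.2 kcal/mol.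

And with ωB97X-D/6-311+G(d,p), a third basis set on those geometries? The saddle point of this step then stands at a 13.0 kcal/mol barrier in electronic energy above the reactant at its lowest located minimum at ωB97X-D/6-311+G(d,p)//B3LYP-D3(BJ)/def2-SVP in the gas phase. For the whole step the single points yield a reaction energy of -34.6 kcal/mol in electronic energy between the separate, relaxed molecules of the two sides at ωB97X-D/6-311+G(d,p)//B3LYP-D3(BJ)/def2-SVP in the gas phase. Last comes the shift of this barrier: in electronic energy in the gas phase, the change from B3LYP-D3(BJ)/def2-SVP to ωB97X-D/6-311+G(d,p)//B3LYP-D3(BJ)/def2-SVP raises the barrier, counted from the reactant at its lowest located minimum, by 3.3 kcal/mol.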